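Groups on and next to the reacting atoms, read off the drawing: `N#Cc1cccc([C:1]2=[CH:6][CH2:4]O[CH2:3]2)c1>>N#Cc1cccc(-[c:1]2[cH:6][cH:4]o[cH:3]2)c1.[H][H]`. The step drawn here, read from left to right, is a loss of dihydrogen from a five-membered ring (a 1,4-elimination across the ring).

The reactant is a dihydrofuran ring carrying a benzene ring on C1, and that benzene ring has a cyano group meta to the link between the two rings. The five ring atoms of the reactant are C1, C6, C4, the oxygen and C3. C1 and C6 are the two ends of the ring's double bond. C1 bears the benzene ring and no hydrogen; C6 bears one hydrogen. C3 stands next to C1 and C4 stands next to C6. Each of these two is a methylene carbon, and the ring oxygen is bonded to both. H3 is one of the two hydrogens on C3, and H4 is one of the two on C4. Going round the ring, C3 and C4 are linked two ways: through the oxygen alone, and through C1 and C6. The drawing has no formal charges on either side.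

Two bonds break, C3-H3 and H4-C4, and one bond forms, H4-H3, which is the dihydrogen molecule on the product side. Inside the ring, C6-C1 drops to a single bond, while C1-C3 and C4-C6 each rise to a double bond. The ring oxygen keeps both of its carbon-oxygen bonds, and the cyano group stands on the benzene ring as it did in the reactant. New in the organic product is a furan ring, with the benzene ring on C1 and one hydrogen each on C3 and C4.

Both barriers count from the reactant at its lowest located minimum, at B3LYP-D3(BJ)/def2-SVP, with geometries and harmonic frequencies of that level, as an ideal gas at 298.15 K and 1 atm; in this class one molecule passes through the saddle point. The Gibbs free energy of activation is the electronic barrier plus the changes in zero-point energy and thermal enthalpy, plus the entropy term, which is minus the temperature times the change in entropy. 51.3 kcal/mol in electronic energy, 47.6 kcal/mol in free energy: a correction of -3.7 kcal/mol. In the 159 reactions counted for this class the median correction is -4.1 kcal/mol, four in five from -4.8 kcal/mol to -3.7 kcal/mol; here it lies at the upper end of that range. Taking 4.1 kcal/mol off the electronic barrier of each of these reactions gave the one in free energy to within 0.7 kcal/mol in at least four cases in five: the margin to keep. Here: 51.3 kcal/mol less 4.1 kcal/mol leaves 47.2 kcal/mol, against 47.6 kcal/mol computed: 0.4 kcal/mol apart, inside the margin.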